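We read the bonds to be made off the board, `n1c([nH]c(=O)c2ncn(c21)[C@@H]1C[C@H]([C@](C1)([C:7]#[CH:5])CO)O)N.c1c(OC)ccc(c1)[N:1]=[N+:2]=[N-:8]>>[C@H]1(C[C@@H](n2cnc3c(=O)[nH]c(N)nc32)C[C@]1(CO)[c:7]1[cH:5][n:1]([n:2][n:8]1)-c1ccc(cc1)OC)O`: C5-N1 forms and C7-N8 forms. Read left to right, the step is a cycloaddition of an azide to a terminal alkyne that gives the 1,4-triazole. The drawing shows no bond that breaks outright. The alkyne bond C5-C7 and the azide bonds N1-N2 and N2-N8 stand right beside the new contacts, and we keep them in view too.

Now let us look at what sits on the reacting atoms. In the substrate, C5 is the terminal carbon and carries its hydrogen. C7 is joined to a ring carbon that bears a hydroxymethyl group and has a neighbour bearing a hydroxyl group. That carbon belongs to a five-membered carbon ring, which also carries a fused bicyclic base through one of the base's nitrogens. In the anisyl azide, N1 carries the aryl ring, with the methoxy group para to it. N2 is the central nitrogen with the formal positive charge, and N8 is the terminal nitrogen with the formal negative charge. Behind the geometries and energies stands a neural network potential named OrbMol v2. The potential approximates ωB97M-V/def2-TZVPD. Energies and geometries both carry a correction from a small network taught on similar steps at the potential's target DFT level.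

Several things are open. Do the two new contacts differ in length at the saddle point? C7-N8 in the transition structure, 2.18 Å, is longer than C5-N1, 2.14 Å. Set beside them, the product has C5-N1 at 1.35 Å at the product end and C7-N8 measuring 1.36 Å at the end of the path.

We need one convention here: GFN2-xTB yielded charges and Wiberg bond orders. How much bond do the new contacts carry? The transition state has C5-N1 with a bond order of 0.25 at the saddle point and C7-N8 with a bond order of 0.25. And the bonds of the alkyne and the azide? There we read C5-C7 with a bond order of 2.59, N1-N2 with a bond order of 1.44 and N2-N8 with a bond order of 2.09.

Which partner gives electrons? The substrate has given up electron density at the saddle point, and the anisyl azide has taken up electron density at the saddle point.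

How high is the climb, and where does the step finish? We turn to the energies: the measure is gas-phase electronic energy, from the separate molecules. The computation gives an activation barrier of 19.4 kcal/mol. On the product side we write down a -75.0 kcal/mol reaction energy between the separated, relaxed molecules of both sides. A single starting conformer stands behind the barrier. The drawing leaves out a hydrogen bond from a hydroxyl hydrogen to N8, present at the transition state and at the end.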